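The 1,3-dioxolan-2-yl member: `C1COC([C:1](=[O:8])[SiH3:5])O1>>C1COC([C:1][O:8][SiH3:5])O1`. The oxazol-2-yl member: `c1coc([C:1](=[O:8])[SiH3:5])n1>>c1coc([C:1][O:8][SiH3:5])n1`. One class holds both reactions shown: taken from left to right as drawn, either one is a 1,2-shift of silicon from carbon to oxygen in an acylsilane. Both members carry the same reacting unit: on the left-hand side, C1 is double-bonded to O8 and bears the silyl group through Si5, and a five-membered ring is attached to it. On the right-hand side, Si5 stands on O8, and C1 is a two-coordinate carbon bonded to O8 and to that ring, with no hydrogen on it. The new bond is Si5-O8; Si5-C1 is lost. C1-O8 drops to a single bond. The one group that is changed is the ring on C1. In the 1,3-dioxolan-2-yl member it is a saturated ring of three carbons and two oxygens, joined through the carbon between the two oxygens. In the oxazol-2-yl member it is an unsaturated ring of three carbons, one oxygen and one nitrogen, joined through the carbon between oxygen and nitrogen. On both sides of each reaction this group is bonded directly to C1, an atom whose bonds change. The four numbers rest on the structures optimised at B3LYP-D3(BJ)/def2-SVP; the four reaction energies are electronic energies, computed for the gas phase; a reaction energy is, for both members, the difference between the reactant and the product, each at its lowest located minimum, left-hand side subtracted from right-hand side; which member has the lower, that is the more negative, reaction energy is said only for differences above 1.0 kcal/mol. At B3LYP/def2-SVP, 34.5 kcal/mol is computed as the reaction energy of the 1,3-dioxolan-2-yl member, 33.3 kcal/mol as that of the oxazol-2-yl member: a difference of 1.2 kcal/mol, and the oxazol-2-yl member lies lower. At B3LYP-D3(BJ)/def2-SVP the 1,3-dioxolan-2-yl member shows a reaction energy of 36.3 kcal/mol, the oxazol-2-yl member one of 34.6 kcal/mol; the two differ by 1.7 kcal/mol, with the oxazol-2-yl member the lower. The difference, the oxazol-2-yl member's reaction energy less the 1,3-dioxolan-2-yl member's, is itself a reaction energy: that of a formal exchange, the oxazol-2-yl member's reaction run forwards and the 1,3-dioxolan-2-yl member's run backwards. As the level changes, the 1,3-dioxolan-2-yl member's reaction energy shifts by +1.8 kcal/mol, the oxazol-2-yl member's by +1.3 kcal/mol; the difference reads -1.2 kcal/mol at B3LYP/def2-SVP and -1.7 kcal/mol at B3LYP-D3(BJ)/def2-SVP and so changes by 0.5 kcal/mol. Within the class (98 counted pairs from 80 reactions), a pair's difference changes by a median of 0.3 kcal/mol, against 2.1 kcal/mol for a reaction energy alone, both as sizes; in eight pairs out of ten the change is 0.5 kcal/mol or less; 48 pairs can be ranked at B3LYP/def2-SVP, and at B3LYP-D3(BJ)/def2-SVP the ranking is unchanged in 45, reversed in none and lost, as too close, in 3; this pair was itself counted for the class. For one more pair from the class, estimate the difference at B3LYP-D3(BJ)/def2-SVP by the one at B3LYP/def2-SVP; eight times out of ten the two lie within 0.5 kcal/mol; the ranking is kept in 45 of 48 ranked pairs; one reaction energy alone shifts by 2.1 kcal/mol in the median, at least double the 0.3 kcal/mol of a difference; the 0.5 kcal/mol reflects how the differences scatter, not how accurate either level is. For this pair the rule is off by 0.5 kcal/mol, a miss within the 0.5 kcal/mol that covers eight pairs in ten; the ranking is the same both times: the oxazol-2-yl member lies lower at B3LYP/def2-SVP and at B3LYP-D3(BJ)/def2-SVP.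

How often such an estimate holds was counted on some computed cases of the class; for further cases it may hold less often.

The reaction energies are better taken from ωB97M-V/def2-TZVP, which on the same geometries gives +29.3 kcal/mol for the 1,3-dioxolan-2-yl member and +28.7 kcal/mol for the oxazol-2-yl member. By those values the two reaction energies are too close to rank.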